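`C[C:8]1=[C:6](N)C[C:7](N)=[N:1]N1`

The bonds at issue are C7-C6, C8-N1, C8-C6 and C7-N1, all labelled in `C[C:8]1=[C:6](N)C[C:7](N)=[N:1]N1>>C[C@@:8]12N[N:1]1[C@:7]1(N)C[C@@:6]12N`.

A carbon-carbon bond forms, a carbon-nitrogen bond forms, a carbon-carbon double bond becomes a single bond and a carbon-nitrogen double bond becomes a single bond: this step and the other members of its class, steps that start from one molecule, taken from a public data set and computed anew, share this pattern of bonds. Of a structure only the changing bonds, and which of them have an atom in common, decide on membership; 9 non-hydrogen atoms is the largest member's size.

The reactant is a single six-membered ring made up of C8, C6, a methylene carbon, C7, N1 and an unlabelled ring nitrogen. Its two ring double bonds are C8-C6 and C7-N1, and the methylene carbon stands between C6 and C7. C8 bears a methyl group and is bonded to the unlabelled ring nitrogen, which carries one hydrogen and links C8 to N1. C6 and C7 each bear an amino group. C7-C6 forms as a new bond, and C8-N1 forms as a new bond. C8-C6 drops to a single bond, and C7-N1 drops to a single bond. At the saddle point C7, C6, C8 and N1 form a ring of four atoms. The product holds two new three-membered rings: one of C6, C7 and the methylene carbon, the other of C8, N1 and the unlabelled ring nitrogen. C6, C7 and C8 each now bear four non-hydrogen neighbours, and N1 bears three.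

The two barriers told here count from the minimum at the reactant end of the path; in this class one molecule passes through the saddle point; all at B3LYP-D3(BJ)/def2-SVP in the gas phase, the geometries and harmonic frequencies too. Zero-point energy is what a molecule's vibrations keep at absolute zero; a barrier takes in its change from starting point to saddle point. This step's barrier goes from 98.8 kcal/mol in electronic energy to 96.2 kcal/mol with zero-point energy: by -2.6 kcal/mol. The class is counted over 77 steps: their median correction is -1.9 kcal/mol, and four in five of them fall between -2.8 kcal/mol and -0.5 kcal/mol; the step told here lies inside that range. To estimate a further step of this class, take 1.9 kcal/mol off its electronic barrier and expect to be within 1.4 kcal/mol, as for at least four in five counted steps. For this step the median correction gives 96.9 kcal/mol, the computed barrier 96.2 kcal/mol: a gap of 0.7 kcal/mol, inside the margin. With the geometries unchanged, a better level, ωB97M-V/def2-TZVP, gives this step an electronic barrier of 90.2 kcal/mol.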